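Take `COC(=O)[CH:2]=[N+:5]=[N-:1].CCN=[C:9]=[S:3]>>CC/N=[C:9]1\[C@H:2](C(=O)OC)[N:5]=[N:1][S:3]1`: you have to make two bonds, C2-C9 and N1-S3. Nothing drawn breaks outright; C2-N5 drops to a single bond and C9-S3 drops to a single bond. The step drawn here, read from left to right, is a 1,3-dipolar cycloaddition of a diazo compound to an isothiocyanate. Partner A is `COC(=O)[CH:2]=[N+:5]=[N-:1]`, which bears N1, C2 and N5, and partner B is `CCN=[C:9]=[S:3]`, which bears S3 and C9.

What sits on the reacting atoms? C2 carries the ester group and one hydrogen, and C9 carries the nitrogen with its ethyl group, which stays doubly bound to C9 in the product. The product is a five-membered ring holding C2, N5, N1, S3 and C9.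

Now the open questions. How long are the new bonds at the saddle point, how far have they come, which partner gives electrons, and how high is the climb?

Start with the geometry. The saddle point shows C2-C9 at 2.05 Å and N1-S3 at 2.44 Å at the transition state. Set them beside C2-C9 measuring 1.54 Å at the product end of the path and N1-S3 measuring 1.79 Å.

How far have the bonds come? Bond orders are Wiberg bond orders in the IAO basis and charges are IAO charges, at B3LYP-D3(BJ)/def2-SVP. The bond order of C2-C9 at the transition state, 0.45, is larger than that of N1-S3, 0.36. Among the bonds already drawn, the transition state has C2-N5 with a bond order of 1.12 at the transition state, C9-S3 with a bond order of 1.44 and N5-N1 with a bond order of 2.37. The two forming bonds have made 42% of their change in bond order on average, and the saddle point is central. Is there a pause along the way? Along the path the bonds change in one stage.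

Which partner gives electrons? Partner A has given up 0.12 e of charge at the transition state, and partner B has taken up 0.12 e of charge at the transition state. The frontier orbitals are a separate matter: which pairing has the narrower gap? The gap from the HOMO of partner B to the LUMO of partner A at B3LYP-D3(BJ)/def2-SVP, 4.5 eV, is smaller than the gap from the HOMO of partner A to the LUMO of partner B at B3LYP-D3(BJ)/def2-SVP, 6.8 eV.

Now the energies. The level is ωB97M-V/def2-TZVP//B3LYP-D3(BJ)/def2-SVP in the gas phase, the energies are given in free energy (low modes after Grimme, 1 M) and a barrier is counted from the separated molecules, unless something else is named. What does it cost to bend each partner into shape? The electronic distortion energy of partner A at B3LYP-D3(BJ)/def2-SVP in the gas phase, 24.0 kcal/mol, is larger than that of partner B, 21.1 kcal/mol. Set against the attraction between them, the 24.0 kcal/mol of electronic energy to distort partner A, the 21.1 kcal/mol of electronic energy to distort partner B and the electronic interaction energy of -22.8 kcal/mol between them add up to the barrier of 22.3 kcal/mol in electronic energy above the separated molecules at B3LYP-D3(BJ)/def2-SVP in the gas phase.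

How high is the barrier in free energy? The calculation gives a barrier of 38.7 kcal/mol in free energy (low modes after Grimme, 1 M) above the separated molecules at ωB97M-V/def2-TZVP//B3LYP-D3(BJ)/def2-SVP in the gas phase. And where does the step end? For the finished ring you get a reaction energy that comes to 9.3 kcal/mol in free energy (low modes after Grimme, 1 M) between the separate, relaxed molecules of the two sides at ωB97M-V/def2-TZVP//B3LYP-D3(BJ)/def2-SVP in the gas phase.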